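In `COC(=O)[C:8]#[C:6]C(F)(F)F` the ester group stands on C8 and the trifluoromethyl group on C6, the two ends of a carbon-carbon triple bond. In `[CH:9]#[N+:3][S-:7]` one hydrogen stands on C9, which is triple-bonded to N3; N3 carries the formal positive charge and the terminal S7 the formal negative charge. The chain has two ends, C9 and S7, and the alkyne has two ends, C8 and C6, so two pairings of ends can be drawn: C9 to C8 with S7 to C6, or C9 to C6 with S7 to C8. The product `COC(=O)[c:8]1[cH:9][n:3][s:7][c:6]1C(F)(F)F` carries the ester group on C8, next to C9 with its hydrogen, and the trifluoromethyl group on C6, next to S7. The ring of this product has five atoms, in the order C9, C8, C6, S7, N3, and three of them come from the chain and two from the alkyne. Two bonds form, C9-C8 and S7-C6. C9-N3 and C8-C6, both triple as drawn in the reactants, stand as ring bonds in the product. C9 has hydrogen and N3 as neighbours in the reactant and gains C8 as a third. S7 has N3 as its one neighbour in the reactant and gains C6 as a second. N3 keeps C9 and S7 as its neighbours, and the formal charges on N3 and S7 are absent from the product as drawn. C8 and C6 lie side by side in the ring, so the ester group and the trifluoromethyl group stand on neighbouring ring atoms. No atom leaves: the product holds every atom of the two reactants.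

Each number in a solvent rests on single points at the gas-phase geometries, in electronic energy at B3LYP-D3(BJ)/def2-SVP, and is set against the gas phase; the barrier is counted from the complex of the two partners; up to 0.5 kcal/mol counts as about the same. For this step the calculation gives a barrier of 8.5 kcal/mol in the gas phase. In the conductor-like model acetonitrile raises the barrier by 1.6 kcal/mol and toluene raises it by 0.8 kcal/mol. In SMD acetonitrile raises the barrier by 1.3 kcal/mol and toluene raises it by 0.9 kcal/mol. For each solvent the two continuum models, the conductor-like one and SMD, give barriers within 0.5 kcal/mol of each other. By charge is meant the IAO charge. The labelled atoms are C9, N3 and S7 of the chain and C8 and C6 of the alkyne; at them C9-C8 and S7-C6 form, and C9-N3 and C8-C6 are the triple bonds as drawn that stand as ring bonds in the product. At the transition state the labelled atoms bear about as much charge, signs aside, as at the reactant end of the path. Take 100 steps computed alike whose labelled atoms bear about as much charge, signs aside, at the transition state: acetonitrile in the conductor-like model lowers the barrier in 51 of them, leaves it about the same in 33 and raises it in 16; this step is among the 16 with the higher barrier; in SMD acetonitrile raises this step's barrier.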